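`N#Cc1ccc(/[C:6]([CH:4]=[CH2:5])=[CH:9]/[CH:8]=[C:3]=O)cc1`

Which of the bonds C3-C5, C3-C8, C8-C9, C9-C6, C6-C4 and C4-C5 have to be made, and which of them change their order, in `N#Cc1ccc(/[C:6]([CH:4]=[CH2:5])=[CH:9]/[CH:8]=[C:3]=O)cc1>>N#Cc1ccc([C:6]2=[CH:4][CH2:5][C:3](=O)[CH:8]=[CH:9]2)cc1`?

As drawn, from left to right, this step is a six-electron ring closure of a dienylketene to a cyclohexa-2,4-dienone.

The reactant `[CH2:5]=[CH:4]/[C:6](=[CH:9]\[CH:8]=[C:3]=O)c1ccc(C#N)cc1` is an open chain of six carbons. At one end stands C5, a methylene end, double-bonded to C4. C4 bears one hydrogen and is joined by a single bond to C6. C6 bears the aryl group, a phenyl ring with a cyano group para to C6, and C6 is double-bonded to C9. C9 and C8 each bear one hydrogen, and a single bond joins them. C8 is double-bonded to C3, the ketene carbon at the other end of the chain, which bears no hydrogen and is double-bonded to oxygen. Of the six reacting carbons, C6 carries the aryl group and C3 carries the oxygen; C4, C5, C8 and C9 carry hydrogen alone.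

One new bond has to be made: C3-C5 forms, and it joins the two ends of the chain. No bond breaks as drawn, and every other change on the list is one of order. C3-C8 drops to a single bond. C9-C6 drops to a single bond. C4-C5 drops to a single bond. C8-C9 rises to a double bond. C6-C4 rises to a double bond. No hydrogen changes its carbon, the carbon-oxygen double bond at C3 is drawn on both sides, and no bond of the aryl group or its cyano group changes.

The product `N#Cc1ccc([C:6]2=[CH:4][CH2:5][C:3](=O)[CH:8]=[CH:9]2)cc1` has a new six-membered carbon ring: C3 is now a ring ketone carbon, C5 a ring methylene bonded to C3, and C6 a ring carbon that bears the aryl group.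

B3LYP-D3(BJ)/def2-SVP for energies, geometries and harmonic frequencies alike, an ideal gas at 298.15 K and 1 atm; in this class one molecule passes through the saddle point, and barriers count from the minimum at the reactant end of the path.

From electronic to Gibbs free energy a barrier adds three changes: zero-point energy, thermal enthalpy, and entropy times minus the temperature.

6.9 kcal/mol in electronic energy, 8.0 kcal/mol in free energy: a correction of +1.1 kcal/mol.

By itself the entropy term is +1.9 kcal/mol: on one molecule's way to the saddle point, translation and nearly all rotation stay as they were.

53 reactions of the class are counted: their median correction is +1.0 kcal/mol, and four of five run from +0.6 kcal/mol to +1.2 kcal/mol; here it lies inside that range.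

Among these reactions a correction of +1.0 kcal/mol brought the electronic barrier to the one in free energy, within a margin of 0.4 kcal/mol, in at least four cases in five.

Here: 6.9 kcal/mol plus 1.0 kcal/mol makes 7.9 kcal/mol, against 8.0 kcal/mol computed: 0.1 kcal/mol apart, inside the margin.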